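`COC[S@:4]([CH2:7][C:5](C)=[CH2:8])=[N:9]C(C)=O`

The groups at the reacting atoms can be read straight off the drawing. On the left, sulfur S4 carries a methoxymethyl group and the methylene carbon C7, and it is joined by a double bond to N9, whose other substituent is an acetyl group. C7 is attached to C5, which bears a methyl group and is joined by a double bond to a terminal methylene carbon, C8. The reaction as drawn is `COC[S@:4]([CH2:7][C:5](C)=[CH2:8])=[N:9]C(C)=O>>COC[S:4][N:9](C(C)=O)[CH2:8][C:5](C)=[CH2:7]`. As drawn, from left to right, this step is a [2,3] rearrangement of an allyl sulfilimine to an N-allyl sulfenamide.

The left-hand molecule, `[CH2:8]=[C:5](C)[CH2:7][S@@:4](COC)=[N:9]C(C)=O`, is the sulfilimine, drawn with no formal charges and with a defined configuration at S4. The right-hand molecule, `[CH2:7]=[C:5](C)[CH2:8][N:9]([S:4]COC)C(C)=O`, is the sulfenamide, and its sulfur carries no such mark. On the product side, C8-N9 is a new bond, and C7-S4 is gone. C5-C7 rises to a double bond, and C8-C5 drops to a single bond. The link between sulfur and nitrogen is drawn double on the left and single on the right. On the right, N9 carries three groups: the acetyl group, S4 and C8.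

The class is one in which one molecule becomes another; the level is B3LYP-D3(BJ)/def2-SVP in the gas phase, for geometries and harmonic frequencies too; for both reaction energies the reactant side's energy is taken off the product side's: a difference between the reactant and the product, each at its lowest located minimum. This step has an electronic reaction energy of -29.1 kcal/mol; with zero-point energy it stands at -27.8 kcal/mol: a correction of +1.3 kcal/mol. Every vibration keeps some energy even at absolute zero, its zero-point energy, and the correction is the change of that energy; as many molecules leave as entered, and what changes is how stiff the vibrations are. Taking every class together, over 17,607 computed steps in which one molecule becomes another, none larger than 26 non-hydrogen atoms, the median of the corrections is 0.0 kcal/mol and four in five fall between -0.9 kcal/mol and +1.9 kcal/mol; so the rule by the count of molecules reads, for a step of no known class: its electronic reaction energy unchanged, with 1.9 kcal/mol as the margin. The 70 steps counted for this class have their median correction at +1.1 kcal/mol, and four in five of the corrections lie between +0.6 kcal/mol and +1.3 kcal/mol; the step told here stands at the upper end of that range. To estimate the reaction energy with zero-point energy of a further step of this class, add 1.1 kcal/mol to its electronic reaction energy and allow a margin of 0.5 kcal/mol (how far that range reaches from its median: at least four in five of the counted steps stay within that margin); neither margin says how accurate a reaction energy is at this level: each measures the spread of the correction. This step by the count of molecules: -29.1 kcal/mol unchanged, against -27.8 kcal/mol from the calculation, a gap of 1.3 kcal/mol, inside the count's margin of 1.9 kcal/mol. By the class's median, -29.1 kcal/mol plus 1.1 kcal/mol, the estimate for this step is -28.0 kcal/mol: a gap of 0.2 kcal/mol to the computed -27.8 kcal/mol, inside the class's margin of 0.5 kcal/mol; here the class's rule comes nearer. A basis as small as def2-SVP describes oxidised sulfur poorly. With the geometries unchanged, a better level, ωB97M-V/def2-TZVP, gives this step an electronic reaction energy of -23.1 kcal/mol.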